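`O=[C:9]1[CH2:8]/[C:3](=C/c2ncco2)[O:7]1>>O=[C:9]=[O:7].C(c1ncco1)=[C:3]=[CH2:8]`

`O=[C:9]1[CH2:8]/[C:3](=C/OC(F)(F)F)[O:7]1>>O=[C:9]=[O:7].FC(F)(F)OC=[C:3]=[CH2:8]`

Each of the two reactions drawn here, read from left to right, is a loss of carbon dioxide from a 4-alkylidene beta-lactone to an allene.

The two structures differ at one place: the oxazol-2-yl member carries an oxazol-2-yl group where the trifluoromethoxy member carries a trifluoromethoxy group. Each reactant contains a four-membered lactone ring of three carbons and one oxygen. In that ring, the carbonyl carbon C9 is bonded to the methylene carbon C8 and to the ring oxygen O7, and C3 stands between C8 and O7. C3 also bears an exocyclic double bond to a methine carbon. In both reactions, C8-C9 and O7-C3 break. C8-C3 rises to a double bond, and C9-O7 rises to a double bond. The changed group is attached to the methine carbon, which is bonded to C3, so one atom stands between the group and C3. The oxazol-2-yl group is attached through the ring carbon between its oxygen and nitrogen; the trifluoromethoxy group is attached through its oxygen. C9, O7 and the carbonyl oxygen make up the carbon dioxide. C8, C3 and the methine carbon make up the allene, with C8 as its methylene end and the changed group on its other end.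

The numbers compared are electronic energies in the gas phase; one set of geometries, from B3LYP-D3(BJ)/def2-SVP, serves both levels; the zero of both barriers is the reactant at its lowest located minimum; at 1.0 kcal/mol or less a gap counts as too close to call.

At B3LYP/def2-SVP the calculation gives 52.5 kcal/mol for the oxazol-2-yl member and 56.0 kcal/mol for the trifluoromethoxy member; the oxazol-2-yl member's is the lower by 3.5 kcal/mol.

At B3LYP-D3(BJ)/def2-SVP the barrier is 51.7 kcal/mol for the oxazol-2-yl member and 54.5 kcal/mol for the trifluoromethoxy member; the oxazol-2-yl member's is the lower by 2.8 kcal/mol.

With the change of level the oxazol-2-yl member's barrier moves by -0.8 kcal/mol and the trifluoromethoxy member's by -1.5 kcal/mol; the gap, the trifluoromethoxy member's barrier less the oxazol-2-yl member's, goes from +3.5 kcal/mol to +2.8 kcal/mol: a move of 0.7 kcal/mol.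

With 48 pairs of 48 reactions of this class counted, the sizes of the moves have these medians: 0.8 kcal/mol for a barrier, 0.2 kcal/mol for a gap; for eight of ten gaps the move is 0.7 kcal/mol or less; counted over the 35 pairs whose gap is called at B3LYP/def2-SVP: the same order at B3LYP-D3(BJ)/def2-SVP in 33, the other order in none, too close to call in 2; this pair is among those counted.

As for a further pair of this class, the gap at B3LYP-D3(BJ)/def2-SVP is usually found within 0.7 kcal/mol of the gap at B3LYP/def2-SVP; against a gap's 0.2 kcal/mol, a barrier's own median move is 0.8 kcal/mol: twice as much or more; what is counted is how the change of level carries through a pair, not the error of either level.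

Here the gap moves by 0.7 kcal/mol and so lies within the 0.7 kcal/mol that eight of ten keep; and the order stands: the lower barrier is the oxazol-2-yl member's at B3LYP/def2-SVP and at B3LYP-D3(BJ)/def2-SVP.

How often such an estimate holds was counted on some computed cases of the class; for further cases it may hold less often.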